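How high is the barrier of this step, and what does that number mean? Let us start with the drawing: `C[N+:8](=[CH2:5])[N-:1]C(=O)C(F)(F)F.C[C:3]#[C:6]CC#N>>C[N:8]1[CH2:5][C:3](C)=[C:6](CC#N)[N:1]1C(=O)C(F)(F)F`. On the left, N1 carries the trifluoroacetyl group and a formal negative charge. It is bonded to N8, which bears a methyl group and a formal positive charge and is double-bonded to the methylene carbon C5. In the alkyne, C3 bears a methyl group and C6 a cyanomethyl group. On the right, C5-C3 and N1-C6 are new bonds, C5-N8 drops to a single bond, and C3-C6 is drawn double in a five-membered ring.

As drawn, from left to right, this step is a 1,3-dipolar cycloaddition of an azomethine imine to an alkyne.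

Before any number, think as the forecaster did. The forecaster reasoned that the trifluoroacetyl group would spread the negative charge into its carbonyl and leave N1 a less eager end of the dipole. The forecaster reasoned that this would raise the barrier. The forecaster judged the triple bond to be neither a strong electrophile nor a strong nucleophile. The forecaster expected a barrier above that of an activated partner. The forecaster expected the overall change to be strongly downhill, and it reasoned that the lost delocalisation on N1 would temper that.

Now for the numbers. Unless something else is named, barriers are counted from the separated molecules and given in electronic energy, in the gas phase, at ωB97M-V/def2-TZVP//B3LYP-D3(BJ)/def2-SVP. The calculation finds a 14.8 kcal/mol barrier at ωB97M-V/def2-TZVP//B3LYP-D3(BJ)/def2-SVP in the gas phase, in electronic energy, above the separated molecules. On the height of this climb, the blind forecast of 21.0 kcal/mol for the barrier in electronic energy above the separated molecules at ωB97M-V/def2-TZVP//B3LYP-D3(BJ)/def2-SVP in the gas phase proved 6.2 kcal/mol too high.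

That value depends on the starting point of the count. The two partners also form a complex, and that minimum is a starting point of its own. The same saddle point then shows a 15.4 kcal/mol barrier at ωB97M-V/def2-TZVP//B3LYP-D3(BJ)/def2-SVP in the gas phase, in electronic energy, above the complex of the two partners. The gap between the two starting points can also be read at the level of the geometries. Counted from the complex of the two partners the barrier in electronic energy at B3LYP-D3(BJ)/def2-SVP in the gas phase is 3.8 kcal/mol higher than counted from the separated molecules. The depth of the complex is no sharp number here: in a double-zeta basis close partners borrow each other's basis functions, and that lowers both the complex and the transition state by a few kcal/mol against the separated molecules.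

Next, keep the geometries and change the method. On the geometries optimised at B3LYP-D3(BJ)/def2-SVP, the saddle point's and those of the minima on both sides, the barrier in electronic energy above the separated molecules in the gas phase comes to 8.9 kcal/mol at B3LYP-D3(BJ)/def2-SVP, 13.7 kcal/mol at B3LYP-D3(BJ)/def2-TZVP, 8.9 kcal/mol at PBE0-D3(BJ)/def2-SVP, 16.7 kcal/mol at ωB97X-D/def2-TZVP and 14.8 kcal/mol at ωB97M-V/def2-TZVP. Each of these values can also be read as a shift. Take the change of basis set, with the functional kept: with B3LYP-D3(BJ)/def2-SVP as the reference, B3LYP-D3(BJ)/def2-TZVP//B3LYP-D3(BJ)/def2-SVP gives a barrier, counted from the separated molecules, that is 4.8 kcal/mol higher, in electronic energy in the gas phase. Now take a second functional on the same basis set: from B3LYP-D3(BJ)/def2-SVP to PBE0-D3(BJ)/def2-SVP//B3LYP-D3(BJ)/def2-SVP the barrier, counted from the separated molecules, moves by 0.0 kcal/mol: the two values count as about the same; both barriers are in electronic energy in the gas phase. A third functional comes with the other basis set: with B3LYP-D3(BJ)/def2-SVP as the reference, ωB97X-D/def2-TZVP//B3LYP-D3(BJ)/def2-SVP gives a barrier, counted from the separated molecules, that is 7.8 kcal/mol higher, in electronic energy in the gas phase.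

Last comes the medium, with two continuum models for each of two solvents. At B3LYP-D3(BJ)/def2-SVP, in electronic energy, a conductor-like polarizable continuum model of toluene in place of the gas phase raises the barrier, counted from the separated molecules, by 2.0 kcal/mol, and at B3LYP-D3(BJ)/def2-SVP, in electronic energy, the SMD (solvation model based on density) continuum model of toluene in place of the gas phase raises the barrier, counted from the separated molecules, by 1.9 kcal/mol. With the other solvent, at B3LYP-D3(BJ)/def2-SVP, in electronic energy, a conductor-like polarizable continuum model of acetonitrile in place of the gas phase raises the barrier, counted from the separated molecules, by 3.5 kcal/mol, and at B3LYP-D3(BJ)/def2-SVP, in electronic energy, the SMD (solvation model based on density) continuum model of acetonitrile in place of the gas phase raises the barrier, counted from the separated molecules, by 3.3 kcal/mol.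

That leaves the place where the step leads. The blind forecast of -47.0 kcal/mol for the reaction energy in electronic energy between the separate, relaxed molecules of the two sides at ωB97M-V/def2-TZVP//B3LYP-D3(BJ)/def2-SVP in the gas phase proved 12.8 kcal/mol too high. The step has a reaction energy of -59.8 kcal/mol at ωB97M-V/def2-TZVP//B3LYP-D3(BJ)/def2-SVP in the gas phase, in electronic energy, between the separate, relaxed molecules of the two sides. It also has a reaction energy of -59.2 kcal/mol at ωB97M-V/def2-TZVP//B3LYP-D3(BJ)/def2-SVP in the gas phase, in electronic energy, between the minima at the two ends of the path. Another count gives a reaction energy of -57.6 kcal/mol at B3LYP-D3(BJ)/def2-SVP in the gas phase, in electronic energy, between the minima at the two ends of the path.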